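The one bond that has to break in `C[Si](C)(C)O[C@@:1]1(C)[CH:9]=[CH:3][C:5]1=O>>C[Si](C)(C)O/[C:1](C)=[CH:9]\[CH:3]=[C:5]=O` is C5-C1, the ring bond that joins the carbonyl carbon C5 to C1, the carbon bearing the methyl group and the trimethylsilyloxy group. No two atoms that stand apart in the reactant become bonded. Along the remaining chain, C5-C3 rises to a double bond, C9-C1 rises to a double bond, and C3-C9 drops to a single bond. The four-membered ring of the reactant is gone in the product, an open chain whose end carbon C5 carries two double bonds, one to C3 and one to oxygen. As drawn, from left to right, this step is an electrocyclic ring opening of a cyclobutenone to a vinylketene.

How high does the saddle point of this step stand, and what does the phrase "the barrier" refer to once several kinds of energy are in play? Which way does each change of kind move the figure, and by how much? A convention comes first: barriers are counted from the reactant at its lowest located minimum; unless something else is named they are given in electronic energy, in the gas phase, at ωB97M-V/def2-TZVP//B3LYP-D3(BJ)/def2-SVP. On that convention, the calculation finds a barrier above the reactant at its lowest located minimum, in electronic energy at ωB97M-V/def2-TZVP//B3LYP-D3(BJ)/def2-SVP in the gas phase that comes to 37.0 kcal/mol. The saddle point stays one and the same through what comes next; the energy quoted for it differs in kind.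

The next rung of the ladder is the zero-point energy, which brings a barrier above the reactant at its lowest located minimum, in electronic energy with zero-point energy at ωB97M-V/def2-TZVP//B3LYP-D3(BJ)/def2-SVP in the gas phase that comes to 35.0 kcal/mol. Going from electronic energy to electronic energy with zero-point energy at B3LYP-D3(BJ)/def2-SVP in the gas phase lowers the barrier, counted from the reactant at its lowest located minimum, by 2.0 kcal/mol. Enthalpy is the following rung, with a barrier above the reactant at its lowest located minimum, in enthalpy at ωB97M-V/def2-TZVP//B3LYP-D3(BJ)/def2-SVP in the gas phase that comes to 35.1 kcal/mol. Free energy comes next, and the saddle point then has a barrier above the reactant at its lowest located minimum, in free energy (harmonic, 1 atm) at ωB97M-V/def2-TZVP//B3LYP-D3(BJ)/def2-SVP in the gas phase that comes to 34.7 kcal/mol. Going from electronic energy to free energy (harmonic, 1 atm) at B3LYP-D3(BJ)/def2-SVP in the gas phase lowers the barrier, counted from the reactant at its lowest located minimum, by 2.3 kcal/mol. The treatment of the low modes is a further choice within the free energy, and with it the step has a barrier above the reactant at its lowest located minimum, in free energy (low modes after Grimme, 1 atm) at ωB97M-V/def2-TZVP//B3LYP-D3(BJ)/def2-SVP in the gas phase that comes to 34.8 kcal/mol.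

One choice remains. The standard state of a free energy names the reference condition at which each species is taken to stand, and for dissolved species that condition is a fixed concentration. The reactant here is a single molecule, and the step has one molecule on each side of the arrow. With the concentration as reference, the harmonic treatment gives a barrier above the reactant at its lowest located minimum, in free energy (harmonic, 1 M) at ωB97M-V/def2-TZVP//B3LYP-D3(BJ)/def2-SVP in the gas phase that comes to 34.7 kcal/mol. The low-mode treatment on the same reference gives a barrier above the reactant at its lowest located minimum, in free energy (low modes after Grimme, 1 M) at ωB97M-V/def2-TZVP//B3LYP-D3(BJ)/def2-SVP in the gas phase that comes to 34.8 kcal/mol.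

Where does the step lead? Beyond the saddle point lies the open chain. The step has a reaction energy between the minima at the two ends of the path, in electronic energy at B3LYP-D3(BJ)/def2-SVP in the gas phase that comes to -10.9 kcal/mol. The same step has a reaction energy between the minima at the two ends of the path, in electronic energy at ωB97M-V/def2-TZVP//B3LYP-D3(BJ)/def2-SVP in the gas phase that comes to -6.9 kcal/mol.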